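`c12cc3ccccc3cc2[nH]c2c3C[C@H](C(C)=C)Oc3[c:8]c(OC[CH:2]=[CH2:6])c2c1=O`

Bonds to sort out here: C6-C8 and C6-C2. As drawn, the step is `c12cc3ccccc3cc2[nH]c2c3C[C@H](C(C)=C)Oc3[c:8]c(OC[CH:2]=[CH2:6])c2c1=O>>O=c1c2c([nH]c3c1cc1c(c3)cccc1)c1C[C@H](C(C)=C)Oc1[c:8]1[CH2:6][CH:2]COc12`. C6-C8 forms, and C6-C2 falls to a single bond. The step is a closure of a six-membered ring by an aryl radical onto an allyl group.

Now the surroundings. C8 is the ring carbon that carries the unpaired electron, and it bears no hydrogen. One neighbour of C8 bears the allyl ether oxygen; the other bears the oxygen of the five-membered ring. From the ether oxygen the chain runs through a methylene to C2, and C6 is the terminal methylene of the alkene. In the product C6 is bonded to C8, and the unpaired electron sits on C2, inside the new ring.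

Questions for later me: how close are C6 and C8 in the transition state? How much has C6-C2 stretched there, compared with the alkene in the reactant? How large is the barrier, and where does the step finish?

The alkene comes out with C6-C2 of length 1.32 Å at the path's start. Beside that stand C6-C2 measuring 1.35 Å in the transition state and C6-C8 measuring 2.35 Å at the saddle. On the other side of the step come C6-C8 measuring 1.51 Å in the path's last minimum and C6-C2 measuring 1.48 Å in the path's last minimum.

For the energies, the scale is gas-phase free energy (Grimme's treatment of low modes, at 298 K and 1 atm), from the minimum at the start of the path. The origin of the geometries and energies is a neural network potential, OrbMol v2. This step has a 5.2 kcal/mol barrier. Its balance is a reaction energy of -39.7 kcal/mol, from one end of the path to the other. The barrier belongs to one starting conformer. The potential was built to copy ωB97M-V/def2-TZVPD.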